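The bonds at issue in `F[c:9]1nc[cH:2][n:1][n:3]1.COc1ccc(C[C:5]#[CH:8])cc1>>COc1ccc(C[c:5]2[c:9](F)nc[cH:2][cH:8]2)cc1.[N:1]#[N:3]` are C9-C5 and C2-C8, which form, and C9-N3 and N1-C2, which break. The step drawn here, read from left to right, is a Diels-Alder reaction of a triazine or pyridazine with an alkyne in which dinitrogen leaves in the same kinetic step. From the saddle point the path followed at this level leads down to the aromatic ring and dinitrogen and passes the bicyclic adduct's geometry without stopping at a minimum. The reactant `F[c:9]1nc[cH:2][n:1][n:3]1` is a six-membered ring of three carbon atoms and three nitrogen atoms. N1 and N3 are neighbours in this ring. N3 is bonded to C9, which carries the fluorine atom and is also bonded to the unlabelled ring nitrogen. C2 carries a hydrogen atom and stands between N1 and an unlabelled ring carbon that bears a hydrogen atom of its own. Two ring atoms separate C9 from C2 on either side. The partner `[CH:8]#[C:5]Cc1ccc(OC)cc1` is a terminal alkyne: C5 and C8 share the triple bond, C8 carries a hydrogen atom, and C5 carries a methylene group that links it to a benzene ring with a methoxy group in the para position. In the pairing as drawn, the methylene-bearing C5 meets the fluorine-bearing C9, and the hydrogen-bearing C8 meets C2. What is new in the product is a pyridine ring, in which C9 bears the fluorine atom beside the ring nitrogen, C5 bears the methylene group, and C8 and C2 each bear a hydrogen atom. C5-C8, the triple bond of the alkyne, is now a ring bond. N1 and N3 leave as dinitrogen. Gas phase, electronic energies, barriers from the separated molecules; the geometries come from B3LYP-D3(BJ)/def2-SVP. -8.0 kcal/mol: by so much this step's barrier moves from B3LYP/def2-SVP, 26.2 kcal/mol, to B3LYP-D3(BJ)/def2-SVP, 18.2 kcal/mol. The median move among 296 steps of its class computed alike is -10.0 kcal/mol; eight of ten moves range from -11.9 kcal/mol to -8.5 kcal/mol: this step lies over the upper end of that span. The class's median added to the barrier at B3LYP/def2-SVP estimates the barrier at B3LYP-D3(BJ)/def2-SVP for a next step computed alike, 1.9 kcal/mol being the allowance: of the steps counted, eight of ten or more bear that out. Left as it stands, this step's 26.2 kcal/mol at B3LYP/def2-SVP lies 8.0 kcal/mol from its barrier at B3LYP-D3(BJ)/def2-SVP; the sum with the median, 16.2 kcal/mol, is 2.0 kcal/mol off, outside the allowance. The 296 steps counted include this step.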